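The problem as it is set. Given is the step `C[C:7](C)(C[CH2:1]ON)[OH:6]>>C[C:7]1(C)C[CH:1]1ON.[OH2:6]`. How high is the barrier, and which of the two forming bonds, O6-H1 or C7-C1, is further along at the transition state? On the convention: barriers are counted from the reactant as the data set optimised it on its own; unless something else is named they are given in electronic energy, in the gas phase, at B3LYP-D3/TZVP. The RGD1 data set gives the energies, at B3LYP-D3/TZVP; ours, on the set's geometries, are the bond orders and charges, at B3LYP-D3(BJ)/def2-SVP; the set assigned the saddle point to this reaction with a trained classifier, and it reports no path followed from it at a DFT level.

I read the structures. The reactant `C[C:7](C)([OH:6])C[CH2:1]ON` has a hydroxyl oxygen O6 on C7. C7 also bears two methyl groups and a methylene group. That methylene group is bonded to C1. C1 bears H1 and the aminooxy group. On the product side I see `C[C:7]1(C)C[CH:1]1ON` and water. So I count four changes. C7-C1 forms. O6-H1 forms. C1-H1 breaks. C7-O6 breaks. The new carbon-carbon bond closes a three-membered ring. The reacting atoms C1, H1, O6 and C7 make a ring of four atoms at the saddle point. That is my frame.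

What would one say without a computer? The forecaster reasoned that a four-centred arrangement that also closes a small ring should be very costly. It thought the two methyl groups on C7 would support positive charge there, and that this should take something off the cost. It argued that the aminooxy group on C1 should ease the handing over of H1, but that it would also draw density from the carbon that has to bond to C7. For the geometry, the forecaster expected the hydrogen transfer to be about in the middle. It expected the carbon-oxygen bond to be stretched much further because of the tertiary centre.

Now the height. The calculation gives an 86.7 kcal/mol barrier in electronic energy at B3LYP-D3/TZVP in the gas phase (above the reactant as the data set optimised it on its own). On the barrier: the blind forecast of 74.0 kcal/mol for the barrier in electronic energy at B3LYP-D3/TZVP in the gas phase (above the reactant as the data set optimised it on its own) was 12.7 kcal/mol too low.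

I want both sides of the hill. For the balance of the step the calculation gives a reaction energy in electronic energy at B3LYP-D3/TZVP in the gas phase (between the molecules of the two sides, each as the data set optimised it on its own) that comes to 23.2 kcal/mol. For the way back it gives a reverse barrier in electronic energy at B3LYP-D3/TZVP in the gas phase (above the separate products, each as the data set optimised it on its own) that comes to 63.5 kcal/mol.

Next, the picture at the saddle point. The calculation shows lengths of 2.32 Å for C7-C1 and 1.14 Å for O6-H1 and 1.50 Å for C1-H1 and 2.37 Å for C7-O6 at the transition state. On the bond from C1 to hydrogen: the forecast of 1.38 Å for C1-H1 was 0.12 Å too short, which counts as a hit. On the carbon-oxygen bond: the forecast of 2.05 Å for C7-O6 was 0.32 Å too short.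

Lengths alone do not tell me each bond's share of its change. I need bond orders. A word on what they mean here: the charges are IAO charges and the bond orders are of Wiberg's kind, in the IAO basis, at B3LYP-D3(BJ)/def2-SVP on the data set's geometries. I take the two forming bonds, as the question asks: the bond order of C7-C1 at the transition state, 0.16, is smaller than that of O6-H1, 0.50. As shares of the change: O6-H1 stands at 56% of its change in bond order at the transition state, and C7-C1 stands at 17% of its change in bond order. I commit to the answer on that: at the transition state, O6-H1 is further along than C7-C1.

The breaking bonds complete the picture: C1-H1 stands at 59% of its change in bond order at the transition state, and C7-O6 stands at 75% of its change in bond order. Against the ring closure: at the transition state, C7-C1 is less advanced than C7-O6. The hydrogen sits between its two partners: at the transition state, C1-H1 and O6-H1 are about equally far along.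

Where does the charge sit? The calculation finds C7 with a charge of 0.30 e at the transition state and O6 with a charge of -0.72 e. It also finds C1 with a charge of -0.20 e and H1 with a charge of 0.26 e.

One overall measure remains: the four forming and breaking bonds have made 52% of their change in bond order on average, and this is a central transition state. How evenly the four bonds change is expressed by a synchronicity of 0.78 at the transition state.

In short: a barrier of 86.7 kcal/mol in electronic energy at B3LYP-D3/TZVP in the gas phase (above the reactant as the data set optimised it on its own); O6-H1 further along than C7-C1 at the transition state.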